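Bonds to keep track of in `CCC(=O)CC[C@@:3](C)([CH3:1])[Se@@:5](C)=[O:8]>>CCC(=O)CC[C:3](C)=[CH2:1].C[Se:5][OH:8]`: H1-O8 forms, H1-C1 and C3-Se5 break. The step drawn here, read from left to right, is a selenoxide syn elimination.

Left side, one molecule: `CCC(=O)CCC(C)(C)[Se@@](C)=O`, an open-chain ketone. An ethyl group sits on one side of the carbonyl, and on the other side two methylene groups run to C3. C3 has four partners: that chain, a methyl group, the methyl carbon C1 and Se5. Se5 has three: C3, its own methyl group and the oxide oxygen O8. H1 is one of the three hydrogens on C1. Note the row of bonded atoms in the reactant: C1, C3, Se5, O8. The old and new partners of H1 stand at its two ends, in one molecule.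

Right side, two molecules. One is `[CH2:1]=[C:3](C)CCC(=O)CC`, a ketone with an alkene at the end of its chain. C1 is a terminal methylene there, and C1-C3 rises to a double bond. C3 carries the methyl group and the chain, with no selenium on it. The other is `C[Se:5][OH:8]`, a small selenium compound: Se5 holds a methyl group and O8, Se5-O8 drops to a single bond, and O8 holds the former H1. H1 passes from C1 to O8.

Both levels are run on one set of geometries, from B3LYP-D3(BJ)/def2-SVP; all energies are electronic energies in the gas phase; each reaction energy is taken between the separate, relaxed molecules of the two sides. At B3LYP/def2-SVP this step's reaction energy is -3.9 kcal/mol; at B3LYP-D3(BJ)/def2-SVP it is 7.5 kcal/mol, a shift of +11.4 kcal/mol; the reaction energy's sign turns between the two levels. Within the class, over 99 counted steps, the shift has its median at +8.2 kcal/mol; +6.4 kcal/mol to +11.7 kcal/mol holds eight of ten; this step, one of those counted, lies inside that span. On a further step of the class, the class's rule gives its reaction energy at B3LYP-D3(BJ)/def2-SVP as the one at B3LYP/def2-SVP plus 8.2 kcal/mol, with a margin of 3.5 kcal/mol (how far the span above reaches from its median); that margin is on the change of level alone. For this step the rule yields -3.9 kcal/mol plus 8.2 kcal/mol, that is 4.3 kcal/mol, against 7.5 kcal/mol at B3LYP-D3(BJ)/def2-SVP; the difference, 3.2 kcal/mol, is inside the margin.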